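The forecaster saw only the two drawn structures, the list of changing bonds, the level of theory and the medium; it saw no geometry of the saddle point and no energy. The reactant is `C/[CH:5]=[C:7](/C)[C:4](=O)[CH2:9]O` and the product is `C[CH:5]([C:7](C)=[C:4]=O)[CH2:9]O`. In the reactant the hydroxymethyl carbon C9 is bonded to the carbonyl carbon C4, C4 is bonded to C7, and C7 carries a methyl group and a double bond to C5. In the product C9 is bonded to C5 and C4 is the middle carbon of a ketene unit. Between the two pictures C9-C5 forms and C9-C4 breaks. C4-C7 rises to a double bond. C7-C5 drops to a single bond. No hydrogen changes its place, and the four reacting atoms C9, C4, C7 and C5 make up a four-membered ring at the transition state.

The forecaster reasoned that a saturated carbon shifting between the two ends of a three-carbon frame would be electronically very unfavourable. It reasoned that the migrating carbon would have to keep contact with both ends in a small cyclic arrangement while the conjugation was interrupted. The forecaster thought that partial homolysis would offer no relief, since the two radical fragments would be only weakly stabilised. The transition state was therefore expected to carry much broken-bond character and to lie high. The forecaster judged that the methyl groups and the hydroxyl group would help only marginally. The forecaster assumed that the ketene product would be clearly less stable than the conjugated enone, and it concluded that this would push the transition state toward a product-like geometry. Both partial bonds were expected to be stretched, with the new bond the shorter of the two.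

The geometry of the saddle point comes before the energies. The calculation gives lengths of 2.57 Å for C9-C5 and 2.26 Å for C9-C4 at the transition state. For the electronic description, charges are IAO charges and bond orders are Wiberg bond orders in the IAO basis, at B3LYP-D3(BJ)/def2-SVP on the data set's geometries. The calculation assigns a bond order of 0.32 for C9-C5 at the transition state and a bond order of 0.33 for C9-C4. On how far each has come: C9-C5 has made 33% of its change in bond order, and C9-C4 has made 66% of its change in bond order. The two bonds of the frame show a bond order of 1.44 for C4-C7 and a bond order of 1.29 for C7-C5. The migrating carbon carries -0.20 e on C9, and its two partners carry 0.34 e on C4 and -0.03 e on C5. For the pair of bonds, on average the two forming and breaking bonds stand at 49% of their change in bond order.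

The question of height needs a convention: energies are given in electronic energy at B3LYP-D3/TZVP in the gas phase, unless something else is named, and a barrier is counted from the reactant as the data set optimised it on its own. The energies are the RGD1 data set's own, at B3LYP-D3/TZVP; the set assigned the saddle point to this reaction with a trained classifier and reports no path followed from it at a DFT level; bond orders and charges are ours, at B3LYP-D3(BJ)/def2-SVP on the data set's geometries. For the forward direction the calculation gives a barrier in electronic energy at B3LYP-D3/TZVP in the gas phase (above the reactant as the data set optimised it on its own) that comes to 83.5 kcal/mol. The two sides are separated by a 3.7 kcal/mol reaction energy in electronic energy at B3LYP-D3/TZVP in the gas phase (between the molecules of the two sides, each as the data set optimised it on its own). The way back meets a 79.8 kcal/mol reverse barrier in electronic energy at B3LYP-D3/TZVP in the gas phase (above the product as the data set optimised it on its own).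

The verdicts come item by item. On the barrier: the blind forecast of 63.0 kcal/mol for the barrier in electronic energy at B3LYP-D3/TZVP in the gas phase (above the reactant as the data set optimised it on its own) was 20.5 kcal/mol too low. On the forming bond: the blind forecast of 2.10 Å for C9-C5 at the transition state was 0.47 Å too short. On the breaking bond: the forecast of 2.25 Å for C9-C4 was 0.01 Å too short, which counts as a hit. On the position of the saddle point: the blind forecast that the transition state would be late does not hold: the transition state is central.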